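Look at this with me: the first thought of the forecaster on seeing `C[n:5]1[n:4][n:2][c:3](-c2ccc(C(F)F)o2)[n:8]1>>C[N-:5][N+:8]#[C:3]c1ccc(C(F)F)o1.[N:4]#[N:2]` was that the strong triple bond of dinitrogen would drive the step. The step drawn here, read from left to right, is a loss of dinitrogen from a 2,5-disubstituted tetrazole to a nitrile imine.

Let us read the structures before anything else. You have a five-membered ring of C3 and four nitrogens. N5 carries the methyl group, C3 carries the furan ring, and the furan ring carries a difluoromethyl group. N8 sits between N5 and C3. What has to happen to that ring? C3-N2 breaks and N5-N4 breaks, so N4 and N2 leave as dinitrogen, and N5, N8 and C3 remain as one chain.

What price would the forecaster put on that? It reasoned that opening the ring and making a reactive nitrile imine would exact an enthalpic cost against that gain. It judged that tetrazoles of this kind would need strong heating. The forecaster expected the furan ring to ease the barrier slightly by spreading charge, and it expected the difluoromethyl group to work a little the other way.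

What about the saddle point itself? The forecaster expected both breaking bonds to be stretched beyond normal single bonds and still short of separation. It reasoned that C3-N2 should be the longer of the two because the carbon end would lose ring bonding more readily. The forecaster pictured a central transition state midway between the two ends.

Now turn to the calculation, and fix the terms of the energies. For this case, barriers are counted from the minimum at the reactant end of the path; unless something else is named they are given in free energy (harmonic, 1 atm), in the gas phase, at M06-2X/def2-TZVP//B3LYP-D3(BJ)/def2-SVP.

How high is the climb, then? The calculation gives a barrier of 46.3 kcal/mol in free energy (harmonic, 1 atm) above the minimum at the reactant end of the path at M06-2X/def2-TZVP//B3LYP-D3(BJ)/def2-SVP in the gas phase. The blind forecast of 39.0 kcal/mol for the barrier in free energy (harmonic, 1 atm) above the minimum at the reactant end of the path at M06-2X/def2-TZVP//B3LYP-D3(BJ)/def2-SVP in the gas phase lies 7.3 kcal/mol under the calculated value. And the step as a whole? It comes with an 11.5 kcal/mol reaction energy in free energy (harmonic, 1 atm) between the minima at the two ends of the path at M06-2X/def2-TZVP//B3LYP-D3(BJ)/def2-SVP in the gas phase.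

Now take the breaking bonds one at a time, beginning with the carbon-nitrogen bond. You begin from C3-N2 measuring 1.36 Å at the reactant end of the path and arrive at C3-N2 measuring 1.81 Å at the transition state. The forecast of 2.10 Å for C3-N2 is 0.29 Å longer than the calculated value.

What of the nitrogen-nitrogen bond? The optimised structure has N5-N4 measuring 1.33 Å at the reactant end of the path, and the saddle point has N5-N4 measuring 2.12 Å at the transition state. The forecast of 1.95 Å for N5-N4 is 0.17 Å shorter than the calculated value. The guess that C3-N2 would be the longer breaking bond does not hold: N5-N4 is the longer at the saddle point.

Lengths are one view of the saddle point, and electrons are another. Here is a definition you will need: by bond order is meant the Wiberg bond order in the IAO basis, by charge the IAO charge, at B3LYP-D3(BJ)/def2-SVP. Start with the two breaking bonds. The bond order of C3-N2 at the transition state, 0.52, is larger than that of N5-N4, 0.35. The ring bonds that remain carry a C3-N8 bond order of 1.81 at the transition state, an N4-N2 bond order of 2.50 and an N8-N5 bond order of 1.44.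

What about the charge on the methylated nitrogen? Set N5 with a charge of 0.15 e at the reactant end of the path beside N5 with a charge of -0.15 e at the transition state.

So how far along the path has the saddle point come? C3-N2 stands at 61% of its change in bond order; N5-N4 stands at 73% of its change in bond order. On average the two breaking bonds stand at 67% of their change in bond order. The blind forecast that the transition state would be central does not hold: this is a late transition state.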